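The dipole `C[C:4]1=[N+:5]([O-:8])CCC1` and the alkene `C/[CH:1]=[CH:2]\CC#N` are the starting point of four rival paths. In the dipole, C4 carries a methyl group and a double bond to the positively charged N5, and N5 carries the negatively charged O8. In the alkene, the double bond joins C1, which carries a methyl group, to C2, which carries a cyanomethyl group. The dipole offers C4 and O8 to the alkene, and the alkene offers C1 and C2, and two pairings are open. In one pairing O8 bonds to C1 and C4 bonds to C2, as drawn in `C[C:4]1=[N+:5]([O-:8])CCC1.C/[CH:1]=[CH:2]\CC#N>>C[C@:4]12CCC[N:5]1[O:8][C@@H:1](C)[C@H:2]2CC#N`. In the other pairing O8 bonds to C2 and C4 bonds to C1, as drawn in `C[C:4]1=[N+:5]([O-:8])CCC1.C/[CH:1]=[CH:2]\CC#N>>C[C@:4]12CCC[N:5]1[O:8][C@H:2](CC#N)[C@@H:1]2C`. The path names say where the methyl-bearing carbon C1 ends up: at oxygen when it bonds to O8, at carbon when it bonds to C4. Each pairing comes in two shapes, endo and exo, with the methyl group on the alkene as the reference group. On every path two new bonds form, and C4-N5 and C1-C2 each drop to a single bond. The two products of one pairing have the same connections and differ in their stereocentres.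

Three questions are open. How far have the new bonds come at each transition state? How high is each barrier? Does the pairing or the shape stand out in these barriers?

Charges are IAO charges and bond orders are Wiberg bond orders in the IAO basis, at B3LYP-D3(BJ)/def2-SVP. Take the pairing of O8 with C1 in its endo shape. The optimised structure has C4-C2 at 2.19 Å and O8-C1 at 1.98 Å at the transition state of the endo methyl-bearing carbon at oxygen path, and O8-C1 and C4-C2 are about equally far along at the transition state of the endo methyl-bearing carbon at oxygen path. The exo shape of this pairing has C4-C2 at 2.21 Å and O8-C1 at 2.01 Å at the transition state of the exo methyl-bearing carbon at oxygen path, and at the transition state of the exo methyl-bearing carbon at oxygen path, O8-C1 and C4-C2 are about equally far along. Now the pairing of O8 with C2: its exo shape has C4-C1 at 2.19 Å and O8-C2 at 2.05 Å at the transition state of the exo methyl-bearing carbon at carbon path, and its endo shape has C4-C1 at 2.13 Å and O8-C2 at 2.00 Å at the transition state of the endo methyl-bearing carbon at carbon path. Where along the path do these four saddle points lie? The transition state is central in all four paths.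

How high do they lie? Unless something else is named, barriers are counted from the separated molecules and given in electronic energy, in the gas phase, at ωB97M-V/def2-TZVP//B3LYP-D3(BJ)/def2-SVP. The pairing of O8 with C1 has, in its endo shape, a barrier of 14.8 kcal/mol in electronic energy above the separated molecules at ωB97M-V/def2-TZVP//B3LYP-D3(BJ)/def2-SVP in the gas phase on the endo methyl-bearing carbon at oxygen path. In its exo shape it has a barrier of 12.9 kcal/mol in electronic energy above the separated molecules at ωB97M-V/def2-TZVP//B3LYP-D3(BJ)/def2-SVP in the gas phase on the exo methyl-bearing carbon at oxygen path. The pairing of O8 with C2 comes, in its exo shape, to a barrier of 13.6 kcal/mol in electronic energy above the separated molecules at ωB97M-V/def2-TZVP//B3LYP-D3(BJ)/def2-SVP in the gas phase on the exo methyl-bearing carbon at carbon path. Its endo shape comes to a barrier of 15.8 kcal/mol in electronic energy above the separated molecules at ωB97M-V/def2-TZVP//B3LYP-D3(BJ)/def2-SVP in the gas phase on the endo methyl-bearing carbon at carbon path.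

Over all four paths the barriers span a range of 2.9 kcal/mol between the lowest and the highest value of the barrier in electronic energy above the separated molecules at ωB97M-V/def2-TZVP//B3LYP-D3(BJ)/def2-SVP in the gas phase in the series. What of the two exo shapes? The barrier in electronic energy above the separated molecules at ωB97M-V/def2-TZVP//B3LYP-D3(BJ)/def2-SVP in the gas phase of the exo methyl-bearing carbon at carbon path and that of the exo methyl-bearing carbon at oxygen path lie 0.7 kcal/mol apart, which counts as about the same. For this pair, the exo methyl-bearing carbon at oxygen path and the exo methyl-bearing carbon at carbon path lie too close to name a winner. Setting the remaining paths beside them, the barrier in electronic energy above the separated molecules at ωB97M-V/def2-TZVP//B3LYP-D3(BJ)/def2-SVP in the gas phase on the exo methyl-bearing carbon at oxygen path, 12.9 kcal/mol, is lower than that on the endo methyl-bearing carbon at carbon path, 15.8 kcal/mol. Likewise, the barrier in electronic energy above the separated molecules at ωB97M-V/def2-TZVP//B3LYP-D3(BJ)/def2-SVP in the gas phase on the endo methyl-bearing carbon at oxygen path, 14.8 kcal/mol, is higher than that on the exo methyl-bearing carbon at carbon path, 13.6 kcal/mol. Within the pairing of O8 with C1, from the exo methyl-bearing carbon at oxygen path to the endo methyl-bearing carbon at oxygen path the barrier in electronic energy above the separated molecules at ωB97M-V/def2-TZVP//B3LYP-D3(BJ)/def2-SVP in the gas phase goes up by 1.9 kcal/mol, from 12.9 kcal/mol to 14.8 kcal/mol.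

How does charge divide between the two alkene carbons at the saddle points? The endo shape of the pairing of O8 with C1 shows a charge of -0.22 e on C2 at the transition state of the endo methyl-bearing carbon at oxygen path and a charge of -0.04 e on C1. Its exo shape shows a charge of -0.21 e on C2 at the transition state of the exo methyl-bearing carbon at oxygen path and a charge of -0.05 e on C1. The exo shape of the pairing of O8 with C2 shows a charge of -0.18 e on C1 at the transition state of the exo methyl-bearing carbon at carbon path and a charge of -0.06 e on C2. Its endo shape shows a charge of -0.19 e on C1 at the transition state of the endo methyl-bearing carbon at carbon path and a charge of -0.06 e on C2.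

What remains is the energy of the four products. In rising order of the reaction energy in electronic energy between the separate, relaxed molecules of the two sides at ωB97M-V/def2-TZVP//B3LYP-D3(BJ)/def2-SVP in the gas phase: the endo methyl-bearing carbon at oxygen path, -31.3 kcal/mol, and the endo methyl-bearing carbon at carbon path, -31.1 kcal/mol, and the exo methyl-bearing carbon at carbon path, -30.7 kcal/mol, and the exo methyl-bearing carbon at oxygen path, -30.4 kcal/mol, about the same.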